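`CC(C)C[C:2]([C:4](C)=[O:3])=[C:8]=[O:5].CO[C:1]#[CH:6]`

An isobutyl group and an acetyl group sit on C2 of the ketene `CC(=O)C(=C=O)CC(C)C`, and a methoxy group sits on C1 of the alkyne `[CH:6]#[C:1]OC`, whose other alkyne carbon, C6, carries a hydrogen. The step as drawn is `CC(C)C[C:2]([C:4](C)=[O:3])=[C:8]=[O:5].CO[C:1]#[CH:6]>>CO[c:1]1[o:3][c:4](C)[c:2](CC(C)C)[c:8](=[O:5])[cH:6]1`. The step drawn here, read from left to right, is a [4+2] cycloaddition of an alpha-oxoketene with an alkyne to a 4H-pyran-4-one.

Which atoms of the ketene take part? C8 is the ketene carbon, double-bonded to both C2 and O5. C4 is the carbonyl carbon of the acetyl group, double-bonded to O3 and bearing a methyl group. O3 and C8 are therefore the two ends of a chain of four atoms, O3, C4, C2 and C8, drawn with a double, a single and a double bond.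

Which atoms of the alkyne take part? Only the two carbons of the triple bond: C1, with the methoxy oxygen on it, and C6, with its hydrogen.

Which new bonds join the two molecules? O3-C1 forms, linking the acetyl oxygen to the methoxy-bearing carbon, and C8-C6 forms, linking the ketene carbon to the hydrogen-bearing carbon. No bond breaks as drawn.

What becomes of the bonds already there? O3-C4 drops to a single bond, and so does C2-C8, while C4-C2 rises to a double bond. C1-C6 drops from a triple to a double bond.

What does the product `CO[c:1]1[cH:6][c:8](=[O:5])[c:2](CC(C)C)[c:4](C)[o:3]1` hold that neither reactant has? It holds a six-membered ring with O3 as its one ring oxygen and C8 as a ring carbonyl carbon bearing O5.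

Barriers from the separated molecules, in electronic energy, in the gas phase, on geometries optimised at B3LYP-D3(BJ)/def2-SVP. This step's barrier is 7.2 kcal/mol at B3LYP-D3(BJ)/def2-SVP and 10.3 kcal/mol at B3LYP-D3(BJ)/def2-TZVP: it moves by +3.1 kcal/mol. Among the 127 steps of its class computed alike the median move is +3.4 kcal/mol; between +2.9 kcal/mol and +4.1 kcal/mol lie eight of ten: this step lies inside that span. In eight of ten or more of these steps the class's median, added to the barrier at B3LYP-D3(BJ)/def2-SVP, gave the barrier at B3LYP-D3(BJ)/def2-TZVP to within 0.7 kcal/mol: on a next step of the class computed alike allow for that much. For this step the sum is 10.6 kcal/mol and the barrier at B3LYP-D3(BJ)/def2-TZVP 10.3 kcal/mol: 0.3 kcal/mol apart, within the allowance; taken as it is, the barrier at B3LYP-D3(BJ)/def2-SVP misses that at B3LYP-D3(BJ)/def2-TZVP by 3.1 kcal/mol; this step is itself among the 127 steps counted.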